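The bonds to make and to change can be read straight from the drawing: `CC(C)[C:5](C)=[C:4]=O.FC(F)[CH:9]=[O:7]>>CC(C)[C@:5]1(C)[C:4](=O)[O:7][C@@H:9]1C(F)F`. C5-C9 forms and C4-O7 forms, and those are the two new bonds. C5-C4 drops to a single bond, and C9-O7 drops to a single bond. Nothing leaves: every atom of the two starting molecules ends up in the product.

Take the partners one at a time. The ketene `C[C:5](=[C:4]=O)C(C)C` has C4 in the middle of a run of two double bonds, one to C5 and one to its own oxygen. C5 carries a methyl group and an isopropyl group and has no hydrogen. The aldehyde `[O:7]=[CH:9]C(F)F` has C9 bonded to one hydrogen, to a difluoromethyl group and, by its double bond, to O7.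

Now the product, `CC(C)[C@:5]1(C)[C:4](=O)[O:7][C@@H:9]1C(F)F`. Its ring has four atoms: C5, C4, O7 and C9 in that order, with C9 closing back on C5. The pairing comes straight from the drawing: C5 ends on C9 and C4 ends on O7, so the two ketene carbons and the aldehyde's carbon and oxygen make up the ring. This is a beta-lactone. C4 keeps its own oxygen as a carbonyl group, and O7 is the ring oxygen, joined to C4 and C9. C4 goes from a carbon with two double bonds to a carbon with one, and C9 goes from a carbonyl carbon to a carbon with four single bonds. C5 ends up with four carbon neighbours: the methyl carbon, the isopropyl carbon, C4 and C9. C9 keeps its hydrogen and its difluoromethyl group. C5 and C9 are both stereocentres in the drawing, each with its configuration specified.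

The calculation takes all four bond changes in the same step, through one saddle point between the complex of the partners and the product. What I want to know is how high that saddle point stands.

Energies are electronic, at B3LYP-D3(BJ)/def2-SVP; the barrier is counted from the complex of the two partners; each number in a solvent rests on single points at the gas-phase geometries and is set against the gas phase; 0.5 kcal/mol or less counts as about the same. The step comes out with a barrier of 26.5 kcal/mol in the gas phase. Acetonitrile lowers the barrier by 2.1 kcal/mol in the conductor-like model and lowers it by 2.1 kcal/mol in SMD. Toluene lowers the barrier by 1.1 kcal/mol in the conductor-like model and lowers it by 1.0 kcal/mol in SMD. In the conductor-like model the barrier comes out 1.0 kcal/mol lower in acetonitrile than in toluene. By charge is meant the IAO charge. The labelled atoms are C5 and C4 of the ketene and C9 and O7 of the aldehyde: C5-C9 forms, C4-O7 forms, C5-C4 drops to a single bond and C9-O7 drops to a single bond. At the transition state the labelled atoms bear 0.14 e more charge, signs aside, than at the reactant end of the path. In every 100 steps computed alike whose labelled atoms bear over 0.10 e more charge, signs aside, at the transition state, acetonitrile in the conductor-like model lowers the barrier in 71, raises it in 9 and leaves it about the same in 20: this step belongs to the 71 with the lower barrier; in SMD acetonitrile lowers this step's barrier.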